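`N#CC[C:5]1=[CH:7][CH2:6][S:9](=O)(=O)[C@@H:4]1c1ccccc1>>N#CC/[C:5]([CH:7]=[CH2:6])=[CH:4]/c1ccccc1.O=[S:9]=O`

`O=[S:9]1(=O)[CH2:6][CH:7]=[C:5](c2ncco2)[C@@H:4]1c1ccccc1>>O=[S:9]=O.c1ccc(/[CH:4]=[C:5](/c2ncco2)[CH:7]=[CH2:6])cc1`

The two reactions drawn here belong to one class: read from left to right, each is a cheletropic loss of sulfur dioxide from a 3-sulfolene to a diene.

One group separates the two structures: the cyanomethyl member carries a cyanomethyl group on C5, and the oxazol-2-yl member carries an oxazol-2-yl group on that same atom. The cyanomethyl group is a methylene bearing a cyano group, joined to C5 through the methylene carbon. The oxazol-2-yl group is a five-membered ring of three carbons, one nitrogen and one oxygen. Its link to C5 starts from the carbon between the nitrogen and the oxygen.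

The rest of each reactant is drawn alike, as a cyclic sulfone with a five-membered ring of one sulfur and four carbons. S9 bears two oxygens and is bonded to C4 and C6. C4 carries the phenyl group and one hydrogen, C6 is a methylene, and C7 carries one hydrogen and shares the ring's double bond with C5.

In both members two bonds break, C6-S9 and C4-S9. No bond forms between atoms that were apart. C7-C5 drops to a single bond, C6-C7 rises to a double bond and C5-C4 rises to a double bond. The changed group therefore sits one bond away from C4, on a carbon that holds neither breaking bond.

Each member gives sulfur dioxide, made of S9 and its two oxygens, and a diene with the carbon chain C6, C7, C5, C4. In that diene C6 is a terminal methylene, C4 bears the phenyl group and C5 bears the changed group.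

At 1.0 kcal/mol or less a gap counts as too close to call; the barriers are told in electronic energy, in the gas phase; each structure is the one optimised at B3LYP-D3(BJ)/def2-SVP, whatever the level of its energy; either member's barrier starts from the reactant at its lowest located minimum.

At B3LYP-D3(BJ)/def2-SVP, the cyanomethyl member has a barrier of 21.2 kcal/mol and the oxazol-2-yl member one of 19.1 kcal/mol, a gap of 2.1 kcal/mol with the oxazol-2-yl member as the lower.

At B3LYP-D3(BJ)/def2-TZVP one finds a barrier of 26.5 kcal/mol for the cyanomethyl member and of 24.5 kcal/mol for the oxazol-2-yl member; the gap is 2.0 kcal/mol, and the lower barrier is the oxazol-2-yl member's.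

Between B3LYP-D3(BJ)/def2-SVP and B3LYP-D3(BJ)/def2-TZVP the two barriers move by +5.3 kcal/mol (the cyanomethyl member) and +5.4 kcal/mol (the oxazol-2-yl member); the gap, the oxazol-2-yl member's barrier less the cyanomethyl member's, goes from -2.1 kcal/mol to -2.0 kcal/mol: a move of 0.1 kcal/mol.

Among 397 counted pairs that 293 reactions of the class form, the median size of a barrier's move is 5.1 kcal/mol, that of a gap's move 0.5 kcal/mol; 1.2 kcal/mol or less holds for eight of ten gaps; of the 225 pairs whose gap is called at B3LYP-D3(BJ)/def2-SVP, the order is kept at B3LYP-D3(BJ)/def2-TZVP by 183, turned round by none and too close to call for 42; this pair is among those counted.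

If a further pair of this class is in question, the estimate of the gap at B3LYP-D3(BJ)/def2-TZVP is the gap at B3LYP-D3(BJ)/def2-SVP, to within 1.2 kcal/mol in eight cases of ten; against a gap's 0.5 kcal/mol, a barrier's own median move is 5.1 kcal/mol: twice as much or more; what is counted is how the change of level carries through a pair, not the error of either level.

This pair's gap moves by 0.1 kcal/mol, within the 1.2 kcal/mol that eight of ten keep; the order of the two holds, with the oxazol-2-yl member the lower at B3LYP-D3(BJ)/def2-SVP as at B3LYP-D3(BJ)/def2-TZVP.

How often such an estimate holds was counted on some computed cases of the class; for further cases it may hold less often.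

With the geometries unchanged, a better level, ωB97M-V/def2-TZVP, gives barriers of 35.9 kcal/mol for the cyanomethyl member and 34.0 kcal/mol for the oxazol-2-yl member.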